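Bonds first. In `C1CC[CH:5]=[N+:1]([O-:7])C1.C[C:8]#[C:4]c1ccco1>>C[C:8]1=[C:4](c2ccco2)[C@H:5]2CCCC[N:1]2[O:7]1`, C5-C4 and O7-C8 have to form. Two new bonds, one new ring. Nothing is lost outright in the drawing. C5-N1 drops to a single bond. C4-C8 drops to a double bond. I commit to that list and move on. As drawn, from left to right, this step is a 1,3-dipolar cycloaddition of a nitrone to an alkyne.

Now I read the partners. The left one is a ring of six atoms: N1, C5 and four methylene carbons. C5 carries one hydrogen. N1 carries a formal plus charge. O7 is bonded to N1 and carries a formal minus charge. So the two reacting ends are O7 and C5, with N1 between them. The right partner holds the triple bond C4-C8. C8 carries a methyl group. C4 carries a furan ring, joined through the ring carbon next to the ring oxygen. The furan ring stands on neither bond list, and I leave it alone.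

The drawing pairs the ends for me: C4 goes to C5, and C8 goes to O7. The product keeps both groups where they were. A ring of five atoms closes: N1, O7, C8, C4, C5. It shares C5-N1 with the old ring of six. C4-C8 stays inside the new ring as its double bond. The formal charges are gone in the product. C5 now holds four different neighbours. That settles the drawing. The rest needs numbers, and I fix my terms for them.

Unless the sentence names something else, read every energy as electronic energy at B3LYP-D3(BJ)/def2-SVP in the gas phase and every barrier as measured from the complex of the two partners. The bond orders are of Wiberg's kind, in the IAO basis.

What lengths do C5-C4 and O7-C8 have on the climb? 26% of the way along the stretch of the path in which the bonds change, the electronic energy at B3LYP-D3(BJ)/def2-SVP in the gas phase lies 16.8 kcal/mol above the complex of the two partners; C5-C4 measures 2.51 Å (bond order 0.12), O7-C8 measures 2.28 Å (0.15).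

Where does the transition state lie? 45% of the stretch of the path in which the bonds change lies before the transition state. How high does it stand? In the calculation, reaching it costs a barrier of 19.5 kcal/mol above the complex of the two partners, in electronic energy at B3LYP-D3(BJ)/def2-SVP in the gas phase. Right beside that stands a barrier of 21.2 kcal/mol above the complex of the two partners, in electronic energy at ωB97M-V/def2-TZVP//B3LYP-D3(BJ)/def2-SVP in the gas phase.

How far have the bond changes come there? Judged by how far the bond changes have come at the transition state, 30% on average (under 40% early, over 60% late), the transition state is early; the per cent of the stretch says where it lies on the way, which is another measure. The path has a single stage.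

Now C5-C4 and O7-C8 again, on the other side of the transition state. 76% of the way along the stretch of the path in which the bonds change, the electronic energy at B3LYP-D3(BJ)/def2-SVP in the gas phase lies 1.9 kcal/mol above the complex of the two partners; C5-C4 measures 1.91 Å (bond order 0.74), O7-C8 measures 1.63 Å (0.79). At 76% of that stretch the path is not yet at its end: the energy there lies 38.9 kcal/mol above the minimum at the product end of the path. The calculation gives a -37.0 kcal/mol reaction energy between the minima at the two ends of the path, in electronic energy at B3LYP-D3(BJ)/def2-SVP in the gas phase.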